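The reactant is a four-carbon chain whose two terminal carbons each carry two hydroxyl groups, with a methyl branch beside one of these diol carbons; it splits into formic acid and a butane-based diol: `C[CH:3](CC(O)O)[CH:2](O)[OH:8]>>O[CH:2]=[O:8].C[CH2:3]CC(O)O`. In this step C3-H8 forms, while O8-H8 and C2-C3 break, and the reacting atoms make a ring of four atoms at the transition state. In the calculation, the product end of the path is one complex in which the product molecules lie side by side.

In e, and in the order reactant end of the path, transition state, product end, the named atoms bear these IAO charges, at B3LYP-D3(BJ)/def2-SVP: H8 0.34, 0.33, 0.14; O8 -0.56, -0.61, -0.46; C2 0.29, 0.42, 0.41; C3 -0.11, -0.33, -0.22. C3 is the methine carbon that bears the methyl branch and is bonded to the departing diol carbon, and at the transition state C3 is more negative than at the reactant end of the path, by 0.22 e, and than at the product end, by 0.11 e. C2 is that diol carbon, which ends as the carbon of formic acid with O8 as its carbonyl oxygen; on the way to the transition state C2 has become more positive by 0.13 e: the largest such shift among the named atoms.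

Once more in the order reactant end of the path, transition state, product end, the bonds that change have these Wiberg orders (IAO basis, at B3LYP-D3(BJ)/def2-SVP): C3-H8 0.00, 0.29, 0.94; O8-H8 0.87, 0.36, 0.00; C2-C3 0.95, 0.34, 0.00; C2-O8 0.93, 1.18, 1.79. The carbon-carbon bond C2-C3 and the bond C3-H8 share the methine carbon, and at the transition state C2-C3, which breaks, has gone through 64% of its change in bond order, the most among the bonds that form or break, and C3-H8, which forms, through 30%, the least. A synchronicity of 1 would mean that the bonds that form or break (C3-H8, O8-H8 and C2-C3) have all gone through the same share of their change in bond order at the transition state; it is 0.80, and the bonds that only change their order are not counted in it. Added up over the changing bonds that end at one atom, the Wiberg orders at the reactant end of the path, at the transition state and at the product end come to: C3 (C3-H8 and C2-C3): 0.95, 0.63, 0.94, lowest at the transition state; C2 (C2-C3 and C2-O8): 1.88, 1.52, 1.79, lowest at the transition state. Where a labelled atom with two or more changing bonds is more negative at the transition state than at either end of the path, the sum of these bonds' orders is lowest at the transition state, by 0.10 or more against both ends, in 95 of every 100 such atoms in the steps computed for this set as this one was, neither lowest nor highest by that much in 5, and highest in 0; C3 belongs to the 95 with the lowest sum at the transition state. For this transfer of the hydroxyl hydrogen H8 across the ring of four atoms, the computed path has a barrier of 75.9 kcal/mol in electronic energy above the minimum at the reactant end of the path at ωB97M-V/def2-TZVP//B3LYP-D3(BJ)/def2-SVP in the gas phase.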